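A: On seeing `[H]/N=[C:7](\[NH2:2])[CH:3](C)[CH:6]=C`, the forecaster thought of a four-centre fragmentation. It reasoned that a ring of four reacting atoms, with two sigma bonds to be cut against one to be made, should carry a barrier above that of six-centre hydrogen shifts.

B: Before the reasoning goes on, what do the drawn structures themselves say?

A: In the reactant N2 is the amino nitrogen on C7, C7 is bonded to C3, and C3 bears a methyl group and the vinyl carbon C6. In the products `C[CH:3]=[C:7]=N` and `C=[CH:6][NH2:2]`, N2 sits on C6. N2-C6 forms, C3-C6 breaks and C7-N2 breaks. The four reacting atoms are N2, C7, C3 and C6.

B: Did the forecaster see any help from the groups?

A: The forecaster judged that the imino nitrogen and the methyl group would help only slightly. It reasoned that nothing would give strong stabilisation of charge, so the step should be a neutral reorganisation of bonds.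

B: And the place of the transition state?

A: The forecaster assumed that the two products would be less stable than the reactant. It inferred that the transition state should therefore be late, with C3-C6 stretched wide and that N2-C6 should be fairly short though beyond a normal single bond.

B: Now the geometry at the saddle point.

A: The calculation gives 1.59 Å for N2-C6 and 1.98 Å for C3-C6 and 1.56 Å for C7-N2 at the transition state.

B: For how much each bond has changed we need a definition.

A: For that, bond orders are Wiberg bond orders in the IAO basis and charges are IAO charges, at B3LYP-D3(BJ)/def2-SVP on the data set's geometries. On the forming bond: N2-C6 stands at 68% of its change in bond order at the transition state. On the carbon-carbon bond: C3-C6 stands at 50% of its change in bond order. On the nitrogen's old bond: C7-N2 stands at 31% of its change in bond order.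

B: And the average?

A: On the whole, the three forming and breaking bonds have made 50% of their change in bond order on average. The calculation also gives a synchronicity of 0.81 at the transition state.

B: What about C3-C7?

A: The calculation gives C3-C7 with a bond order of 1.12 at the transition state.

B: Is there any polarity across the ring?

A: The calculation gives a charge of -0.27 e on C3 and a charge of 0.26 e on C7. It puts a charge of -0.29 e on N2 and a charge of 0.00 e on C6.

B: Then the energies. What is the convention?

A: For all that comes now, the level is B3LYP-D3/TZVP in the gas phase and the energies are given in electronic energy, unless something else is named; a barrier is counted from the reactant as the data set optimised it on its own. The RGD1 data set gives the energies, at B3LYP-D3/TZVP; ours, on the set's geometries, are the bond orders and charges, at B3LYP-D3(BJ)/def2-SVP; the set assigned the saddle point to this reaction with a trained classifier, and it reports no path followed from it at a DFT level.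

B: How high is the climb?

A: The calculation gives a 96.1 kcal/mol barrier in electronic energy at B3LYP-D3/TZVP in the gas phase (above the reactant as the data set optimised it on its own).

B: And the two sides against each other?

A: The calculation gives a 35.3 kcal/mol reaction energy in electronic energy at B3LYP-D3/TZVP in the gas phase (between the molecules of the two sides, each as the data set optimised it on its own). For the way back it gives a 60.8 kcal/mol reverse barrier in electronic energy at B3LYP-D3/TZVP in the gas phase (above the separate products, each as the data set optimised it on its own).

B: Item by item, then. The barrier?

A: On the barrier: the blind forecast of 58.0 kcal/mol for the barrier in electronic energy at B3LYP-D3/TZVP in the gas phase (above the reactant as the data set optimised it on its own) was 38.1 kcal/mol too low.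

B: The new bond to nitrogen?

A: On N2-C6: the blind forecast of 1.95 Å for N2-C6 at the transition state was 0.36 Å too long.

B: The breaking carbon-carbon bond?

A: On C3-C6: the forecast of 2.15 Å for C3-C6 was 0.17 Å too long.

B: And the position of the saddle point?

A: On that point: the blind forecast that the transition state would be late does not hold: the transition state is central.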